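Take this reaction as drawn and read the groups off it: `O=[C:1]=[CH:2]c1cccs1.C(c1cccs1)=[C:3]=[O:5]>>O=[C:1]1[C@H:2](c2cccs2)/[C:3](=C\c2cccs2)[O:5]1`. What sits on the reacting atoms? Start with the molecule that holds C1 and C2. C2 carries one hydrogen and a thiophene ring, joined through the ring carbon next to sulfur. C1 is the middle carbon of the cumulated chain: it has a double bond to C2, a double bond to an unlabelled oxygen, and no substituent at all. Now look at the partner, which holds C3 and O5. It is the same compound, `O=C=Cc1cccs1`, with other atoms labelled. C3 is again the middle carbon, and O5 is its oxygen. The carbon next to C3 has no label, and it carries one hydrogen and the second thiophene ring. So in each molecule the thiophene ring stands on the end carbon of the chain, right next to a middle carbon.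

As drawn, from left to right, this step is a [2+2] cycloaddition of two ketenes to a 4-alkylidene beta-lactone (the diketene type).

What happens to these atoms? Two bonds form. C2-C3 is a new bond between carbons, from the substituted end of one molecule to the middle carbon of the other. C1-O5 is a new bond from the middle carbon of one molecule to the oxygen of the other. Now count round the product, `O=[C:1]1[O:5]/[C:3](=C/c2cccs2)[C@H:2]1c1cccs1`: C1, C2, C3 and O5 make a ring of four atoms. C2-C1 drops to a single bond, and C3-O5 drops to a single bond too. What stays? C1 keeps its double bond to the unlabelled oxygen, so it is now the carbonyl carbon of a ring ester. C3 keeps its double bond to the unlabelled carbon, and that double bond now stands outside the ring, with a hydrogen and a thiophene ring at its other end. C2 is now a ring carbon bearing one hydrogen and the other thiophene ring, and it is drawn as a stereocentre. O5 stands in the ring between C1 and C3.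

A bond's progress is the share made of its change in Wiberg bond order from end to end of the path; the energies, electronic, in the gas phase, at B3LYP-D3(BJ)/def2-SVP, count from the complex of the two partners. 24.9 kcal/mol is the barrier, -21.1 kcal/mol the reaction energy. At the saddle point C2-C3 measures 1.87 Å (bond order 0.50) and C1-O5 measures 2.29 Å (bond order 0.14). On the mean the two forming bonds have come 33% of their way at the saddle point; the 251 steps of its class computed alike show a median of 33%, eight of ten between 26% and 44%: this step lies inside that span. These steps split at their median reaction energy, -30.7 kcal/mol: the more downhill half has its saddle points at a median of 28%, the other half at 39%: in this class the bonds have come less far at the saddle points of the more downhill steps; this step is of the less downhill half. Beside two other classes computed alike, from the most downhill on, each with its median reaction energy and the median of how far the bonds have come at its saddle points: 59 steps of the kind a 1,3-dipolar cycloaddition of a nitrile oxide to a nitrile: -52.5 kcal/mol, 21%; this step's own class, 251 steps: -30.7 kcal/mol, 33%; 135 steps of the kind a 1,3-borotropic shift of an allylboron compound: +4.5 kcal/mol, 54%. Over the steps of this step's class the bond in C2-C3's place is the further along at the saddle point in 97 of every 100, the one in C1-O5's place in 0; in 3 the two are level or no call can be made; in this step C2-C3 is the further along. A next step of this step's class has 11 points to allow for around the class's median: eight of ten or more of its steps keep within that; less far the more downhill that next step is.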